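`CC(C)(C)O[C@H:9]1[CH:2]=[CH:1][CH2:6]1>>CC(C)(C)O/[CH:9]=[CH:2]/[CH:1]=[CH2:6]`

`c1ccc(C[C@H:9]2[CH:2]=[CH:1][CH2:6]2)cc1>>c1ccc(C/[CH:9]=[CH:2]/[CH:1]=[CH2:6])cc1`

Each of the two reactions drawn here, read from left to right, is an electrocyclic ring opening of a cyclobutene.

One group is swapped between these two structures: the one on C9. In the tert-butoxy member, C9 carries an oxygen, and that oxygen carries a tert-butyl group. In the benzyl member, C9 carries a methylene carbon, and that carbon carries a phenyl ring. Each reactant is a four-membered carbon ring with one double bond. Going round the ring, C9 is joined to C2, C2 to C1 by the double bond, C1 to C6, and C6 back to C9. C6 is a plain ring methylene with no group on it. In both members C9-C6 breaks; it is the ring bond opposite the double bond. No bond forms between atoms that were apart. C9-C2 rises to a double bond, C1-C6 rises to a double bond, and C2-C1 drops to a single bond. The group stands directly on C9, one end of the bond that breaks, and its own bonds are drawn unchanged. Each product is an open-chain diene with C6 as a bare methylene end and the group on C9. The tert-butoxy member gives a dienyl tert-butyl ether; the benzyl member gives a benzyl-substituted diene.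

The numbers compared are electronic energies at B3LYP-D3(BJ)/def2-SVP; gaps of 1.0 kcal/mol or less are left uncalled; the energies in both media rest on the geometries optimised in the gas phase; the two barriers have the same kind of zero: the reactant at its lowest located minimum.

In the gas phase, the tert-butoxy member has a barrier of 23.4 kcal/mol and the benzyl member one of 33.4 kcal/mol; the gap is 10.0 kcal/mol, and the lower barrier is the tert-butoxy member's.

The barriers in a conductor-like polarizable continuum model of toluene are 23.3 kcal/mol for the tert-butoxy member and 33.2 kcal/mol for the benzyl member; the gap is 9.9 kcal/mol, and the lower barrier is the tert-butoxy member's.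

From the gas phase to the conductor-like model of toluene the tert-butoxy member's barrier moves by -0.1 kcal/mol and the benzyl member's by -0.2 kcal/mol; the benzyl member's barrier less the tert-butoxy member's makes a gap of +10.0 kcal/mol before the change and of +9.9 kcal/mol after, a move of 0.1 kcal/mol.

Taking the counted pairs of the class together, 177 pairs of 120 reactions, a gap moves by 0.1 kcal/mol in the median where a barrier moves by 0.1 kcal/mol (sizes alone), and by 0.2 kcal/mol or less in eight pairs of ten; counted over the 110 pairs whose gap is called in the gas phase: the same order in the conductor-like model of toluene in 108, the other order in none, too close to call in 2; the count takes in this pair too.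

When a further pair of the class is taken up, the gap in the conductor-like model of toluene is usually found within 0.2 kcal/mol of the gap in the gas phase; a barrier's own median move, 0.1 kcal/mol, does not exceed a gap's 0.1 kcal/mol; these numbers are on the change of medium alone, not on how true the continuum model is.

Worked on this pair: a move of 0.1 kcal/mol, within the allowance of 0.2 kcal/mol; the pair's order holds: the tert-butoxy member has the lower barrier in the gas phase and in the conductor-like model of toluene.

How often such an estimate holds was counted on some computed cases of the class; for further cases it may hold less often.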